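In `C=[C:8]([C:1](C)=O)[CH:7](C)C>>C=[C:8]=[C:7](C)C.C[CH:1]=O`, C8 of the reactant bears a methylene end through a double bond; next to it stand C1, the carbonyl carbon of an acetyl group, and C7, the central carbon of an isopropyl group, which bears H7. A carbon-hydrogen bond forms, a carbon-carbon bond breaks, a carbon-hydrogen bond breaks and a carbon-carbon single bond becomes a double bond: this step and the other members of its class, steps that start from one molecule, taken from two public data sets and computed anew, share this pattern of bonds. The class takes in which changing bonds share an atom and leaves out all else in a structure; in size the members go up to 10 non-hydrogen atoms. The reactant is one open-chain ketone, with its carbonyl group directly on the alkene carbon C8. C1 and C7 are each joined to C8 by a single bond and have no bond to each other. The C7-H7 bond breaks and the C1-H7 bond forms, so that H7 ends on C1. The C1-C8 bond breaks, which divides the one molecule into two. The C7-C8 bond rises to a double bond. At the saddle point C1, C8, C7 and H7 form a ring of four atoms. One product is the allene `C=[C:8]=[C:7](C)C`, in which C8 carries two double bonds, one to C7 and one to the methylene carbon, and C7 now bears no hydrogen. The other is acetaldehyde `C[CH:1]=O`, whose C1 now bears the former H7 in the place of C8. In this class one molecule passes through the saddle point; its barriers here are measured from the minimum at the reactant end of the path, at B3LYP-D3(BJ)/def2-SVP, gas phase, on that level's own geometries and harmonic frequencies. A barrier with zero-point energy is the electronic barrier plus the change in the energy that vibrations retain at absolute zero. For this step the calculation gives 81.6 kcal/mol in electronic energy and 77.4 kcal/mol with zero-point energy: its correction is -4.2 kcal/mol. The class is counted over 270 steps: their median correction is -3.7 kcal/mol, and four in five of them fall between -5.7 kcal/mol and -2.9 kcal/mol; the step told here lies inside that range. For a further step of the class: its electronic barrier less 3.7 kcal/mol, margin 2.0 kcal/mol: enough in at least four of five counted steps. Applied here the rule yields 77.9 kcal/mol, the calculation 77.4 kcal/mol; that leaves 0.5 kcal/mol, which is inside the margin.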